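The forecaster could see the drawn structures, the bonds that change, the level and the medium; it could see no number of the calculation. The step as drawn is `CC([C@:1]1([CH2:5]N2[C@@H](CC1)c1cccc3CCc4ccccc4[C@@H](c13)C2)[O:3][C:7](C)=[O:2])(C)C>>[OH:2][C:7](C)=[O:3].C1Cc2cccc3c2[C@H](c2c1cccc2)CN1[CH:5]=[C:1](CC[C@H]13)C(C)(C)C`. The drawing shows a loss of acetic acid from an acetate. In the reactant, C1 carries a tert-butyl group and the acetate oxygen O3, and its ring neighbour C5 is bonded to the ring nitrogen. O2-H5 forms, while O3-C1 and C5-H5 break. C1-C5 turns into a double bond, C7-O3 turns into a double bond, and C7-O2 becomes a single bond.

What has to be known? How high the barrier stands, and where H5 sits between C5 and O2.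

The forecaster pictured O2 reaching around to take H5 from C5 in a cyclic transition state. It reasoned that the carbon-oxygen bond would stretch ahead of the proton transfer. It expected C1 to take on carbocation character. The forecaster expected the nitrogen lone pair to assist the departure of acetate from C1 through space. That lone pair should also weaken the C5-H5 bond and stabilize the developing double bond. The rigid polycyclic frame should limit how well the lone pair and the breaking bonds align. A charge-separated transition state would get no help in the gas phase. The forecaster concluded that the barrier should lie below that of a simple tertiary acetate. To the forecaster, a strongly basic oxygen and an acidified C5 should place H5 near the midpoint. The forecaster expected the C5-H5 distance to be a little the longer of the two.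

What do the energies say? Both geometries and energies stem from OrbMol v2 (a neural network potential). The potential was fitted to ωB97M-V/def2-TZVPD. The electronic energies were corrected by a small network trained on related steps at the potential's target DFT level. The measure is gas-phase free energy (low modes after Grimme, at 298 K and 1 atm), from the path's first minimum. The two sides are separated by a -2.4 kcal/mol reaction energy between the two end minima, with the products together as one complex. And how high is the climb? This step has a barrier of 38.1 kcal/mol. The blind forecast of 33.0 kcal/mol for the barrier turned out 5.1 kcal/mol too low. The path began from a single starting conformer.

What does the saddle point look like? The Wiberg bond orders stem from GFN2-xTB. The reactant has O3-C1 of length 1.46 Å at the reactant end of the path, and the transition state has an O3-C1 length of 2.25 Å at the saddle. The same bond shows a bond order of 0.17 for O3-C1. Within the acetate unit, the saddle point has a bond order of 1.42 for C7-O2 and a bond order of 1.50 for C7-O3. In the ring, the computation gives a bond order of 1.27 for C1-C5.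

And H5 itself? Its two partners show a bond order of 0.59 for C5-H5 and a bond order of 0.21 for O2-H5. On the carbon side, the reactant has C5-H5 at 1.09 Å at the path's start, and the transition state has C5-H5 at 1.21 Å at the saddle point. The guess of 1.32 Å for C5-H5 ended up 0.11 Å too long. On the oxygen side, the product has O2-H5 measuring 0.99 Å at the path's end, and the transition state has an O2-H5 length of 1.52 Å in the transition structure. The guess of 1.29 Å for O2-H5 ended up 0.23 Å too short. The correction enters the electronic energy only, and the thermal terms are the potential's own.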